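The bonds to be made and broken can be read from the labelled reaction `Cl[C:1]([CH:4]=[CH2:3])=[CH2:7].C=CC(=O)[CH:8]=[CH2:5]>>C=CC(=O)[C@H:8]1[CH2:7][C:1](Cl)=[CH:4][CH2:3][CH2:5]1`. The step drawn here, read from left to right, is a Diels-Alder reaction. One molecule is a chlorinated diene: its carbon chain runs C7, C1, C4, C3, with a double bond at each end, C1-C7 and C3-C4. The chlorine stands on C1, an inner atom of the chain, while C4 carries one hydrogen and C7 and C3 are methylene ends. The other molecule is a ketone with a vinyl group on each side of its carbonyl carbon. One of these vinyl groups reacts: C5 is its methylene end, and C8 is the carbon joined to the carbonyl group. Two bonds form, C3-C5 and C7-C8. Each of C1-C7, C3-C4 and C5-C8 drops to a single bond, and C4-C1 rises to a double bond. The product holds a new six-membered carbon ring. In it, C1 bears the chlorine on the ring's one double bond, and C8 is a stereocentre bearing one hydrogen and the carbonyl group with its remaining vinyl group. Both barriers count from the separated molecules, at B3LYP-D3(BJ)/def2-SVP in the gas phase, with geometries and harmonic frequencies of that level; in this class two molecules meet at the saddle point. A barrier with zero-point energy is the electronic barrier plus the change in the energy that vibrations retain at absolute zero. This step's barrier: 9.0 kcal/mol in electronic energy, 10.8 kcal/mol with zero-point energy; the correction is +1.8 kcal/mol. The class is counted over 3,922 steps: their median correction is +1.7 kcal/mol, and four in five of them fall between +1.3 kcal/mol and +2.1 kcal/mol; the step told here lies inside that range. On a further step of the class add 1.7 kcal/mol to the electronic barrier and keep a margin of 0.4 kcal/mol: that held in at least four of five counted steps. Checked on this step itself: 10.7 kcal/mol from the rule, 10.8 kcal/mol from the calculation, a distance of 0.1 kcal/mol, inside the margin.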